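`C/[CH:6]=[N:4]/[CH3:1].NC[N:9]=[CH2:7]`

Start with what sits on the reacting atoms, and keep your eye on the labels. In one molecule C6 carries a methyl group and a hydrogen, and it is double-bonded to N4. N4 carries C1, a methyl carbon, and one of the hydrogens on C1 is H1. In the other molecule N9 carries an aminomethyl group, and it is double-bonded to C7, a bare methylene end. Here is the whole reaction: `C/[CH:6]=[N:4]/[CH3:1].NC[N:9]=[CH2:7]>>C[CH:6]([N:9](CN)[CH3:7])[N:4]=[CH2:1]`.

What has to change? The bonds N9-C6 and C7-H1 form, and C1-H1 breaks. C6-N4 drops to a single bond, C7-N9 drops to a single bond, and C1-N4 rises to a double bond. The reacting atoms H1, C1, N4, C6, N9 and C7 close a ring of six atoms in the transition state.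

What would you expect from these structures alone? The forecaster pictured an ene-type transfer between two imines. It reasoned that N9 would reach toward C6 with its lone pair. The forecaster expected negative charge to shift onto N4. Only then should H1 leave C1 for C7. N9-C6 should therefore change before C7-H1. The forecaster concluded that the path would run in two stages through one saddle point. The transition state should be central. The forecaster assumed a barrier typical of unactivated ene-type transfers, since neither partner looked strongly activated.

Now let the calculation speak. The level is B3LYP-D3(BJ)/def2-SVP in the gas phase and the energies are given in electronic energy, unless something else is named; a barrier is counted from the complex of the two partners. By bond order is meant the Wiberg bond order in the IAO basis, by charge the IAO charge. Take the three bonds C7-H1, N9-C6 and C1-H1: at 1% of the stretch of the path in which the bonds change the electronic energy at B3LYP-D3(BJ)/def2-SVP in the gas phase is 16.0 kcal/mol above the complex of the two partners, with C7-H1 at 2.19 Å (bond order 0.03), N9-C6 at 2.27 Å (0.10), C1-H1 at 1.11 Å (0.92).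

Where does the transition state lie? The transition state lies at 63% of the stretch of the path in which the bonds change. The blind forecast that the transition state would be central holds: judged by how far the bond changes have come, the transition state is central.

How high is the climb? The calculation gives a barrier in electronic energy above the complex of the two partners at B3LYP-D3(BJ)/def2-SVP in the gas phase that comes to 37.2 kcal/mol. Beside it stands a barrier in electronic energy above the complex of the two partners at ωB97M-V/def2-TZVP//B3LYP-D3(BJ)/def2-SVP in the gas phase that comes to 42.3 kcal/mol. As for the height at the simpler level's saddle point, the blind forecast of 31.0 kcal/mol for the barrier in electronic energy above the complex of the two partners at B3LYP-D3(BJ)/def2-SVP in the gas phase lies 6.2 kcal/mol under the calculated value.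

Now watch the same three bonds again, C7-H1, N9-C6 and C1-H1: at 74% of the stretch of the path in which the bonds change the electronic energy at B3LYP-D3(BJ)/def2-SVP in the gas phase is 29.7 kcal/mol above the complex of the two partners, with C7-H1 at 1.27 Å (bond order 0.66), N9-C6 at 1.69 Å (0.77), C1-H1 at 1.52 Å (0.27). The point at 74% of that stretch is not the path's end: its energy stands 40.3 kcal/mol above the minimum at the product end of the path. The step has a reaction energy of -10.6 kcal/mol in electronic energy between the minima at the two ends of the path at B3LYP-D3(BJ)/def2-SVP in the gas phase.

Do the bonds change together or one after the other? The blind forecast that the path would run in two stages does not hold: along the path the bonds change in one stage. Bond by bond, N9-C6 reaches half of its change at 54% of the stretch of the path in which the bonds change. Around H1, C7-H1 reaches half of its change at 68% of that stretch, and C1-H1 reaches half of its change at 67% of that stretch. On the sequence of these bonds: the blind forecast that N9-C6 would change before C7-H1 along the path has the numbers leaning its way: they put N9-C6 ahead, though not by enough on every measure for a firm call.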